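Bonds to track, by label, in `Clc1ccc([C@H:2]2[CH:6]=[CH:3][O:8]2)cc1>>Clc1ccc(/[CH:2]=[CH:6]\[CH:3]=[O:8])cc1`: O8-C2, O8-C3, C6-C2 and C3-C6. The step drawn here, read from left to right, is a four-electron ring opening of a 2H-oxete.

Start on the left. The reactant is a four-membered ring of C2, C6, C3 and O8: three carbons and one oxygen, with no formal charge anywhere. C2 is the saturated ring carbon. It carries one hydrogen and a para-chlorophenyl group, and it is the one stereocentre drawn. C6 and C3 are the two alkene carbons of the ring, joined by a double bond, and each bears one hydrogen and nothing else beyond the ring. O8 is the ring oxygen, singly bonded to both C3 and C2.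

Bookkeeping, for later me: one connection goes, and no new pair of atoms gets bonded. O8-C2 breaks. The other three changes are on atoms that stay joined: C3-C6 drops to a single bond, C6-C2 rises to a double bond, and O8-C3 rises to a double bond. None of the benzene ring's bonds is on that list, and the chlorine stays para to C2 on both sides.

What is new on the right: an open chain with an aldehyde at C3, which keeps its hydrogen, and an alkene between C6 and C2. C2 now bears its hydrogen and the aryl group, drawn cis to C3 across that double bond, and the stereocentre is gone.

Both barriers are electronic energies in the gas phase, counted from the reactant at its lowest located minimum, on geometries from B3LYP-D3(BJ)/def2-SVP. 32.2 kcal/mol at M06-2X/def2-TZVP, 29.3 kcal/mol at ωB97M-V/def2-TZVP: this step's barrier moves by -2.9 kcal/mol between the two. In its class, 206 steps computed alike, the same change comes to -2.7 kcal/mol in the median and to between -3.1 kcal/mol and -2.3 kcal/mol in eight of ten: this step lies inside that span. Add the class's median to a barrier at M06-2X/def2-TZVP: in eight of ten or more of these steps the sum lay within 0.4 kcal/mol of the barrier at ωB97M-V/def2-TZVP; on a next step of the class allow for as much. On this step itself 32.2 kcal/mol with the median added gives 29.5 kcal/mol, 0.2 kcal/mol from the 29.3 kcal/mol at ωB97M-V/def2-TZVP: within that allowance.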